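Question: for the step `O=C[C@H:4](O)[C:1]#[N:9]>>O=C[C@H:4](O)[N+:9]#[C-:1]`, which bonds change, and what barrier does the step carry? C4-N9 has to be made and C4-C1 has to be broken. A carbon-nitrogen bond forms and a carbon-carbon bond breaks: this pattern the step shares with the other members of its class, steps that start from one molecule, all from two public data sets, all recomputed alike. Membership goes by the changing bonds and by which of them share an atom, not by what else the molecule bears; the largest member has 10 non-hydrogen atoms.

The reactant is a small open-chain molecule of six non-hydrogen atoms, with three carbons in its chain. C4 stands in the middle of that chain and is a stereocentre with four different substituents: one hydrogen, one hydroxyl group, one aldehyde group and one cyano group. The aldehyde carbon is doubly bonded to its oxygen and carries a hydrogen of its own. The cyano group is attached to C4 through its carbon, C1, and C1 is joined to N9 by a triple bond. N9 has C1 as its only neighbour in the reactant, and no atom of the molecule bears a formal charge. The product is an isocyanide and an isomer of the reactant. Its new bond joins C4 to N9, which is triple-bonded to C1 and now bears a formal positive charge, while C1, with N9 as its only neighbour, bears a formal negative charge.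

On geometries from B3LYP-D3(BJ)/def2-SVP throughout: electronic energies in the gas phase, with barriers from the minimum at the reactant end of the path. The barrier of this step: 50.9 kcal/mol at B3LYP-D3(BJ)/def2-SVP; 48.5 kcal/mol at ωB97M-V/def2-TZVP; the move, -2.4 kcal/mol. Its class, 297 steps computed alike, has a median of -1.9 kcal/mol for that change, with eight of ten from -5.2 kcal/mol to +5.7 kcal/mol: this step lies inside that span. A median move of -1.9 kcal/mol is less than the scatter around it: the allowance counts for more than the median; what carries over to a next step computed alike is the barrier at B3LYP-D3(BJ)/def2-SVP plus the class's median, with an allowance of 7.6 kcal/mol, as an estimate of the barrier at ωB97M-V/def2-TZVP: it held in eight of ten or more of these steps. With nothing added this step's barriers at B3LYP-D3(BJ)/def2-SVP and at ωB97M-V/def2-TZVP lie 2.4 kcal/mol apart; the sum with the median, 49.0 kcal/mol, is 0.5 kcal/mol off, within the allowance. This step belongs to the 297 steps counted.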